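What does one more methyl group on the moving carbon do to this ring-forming rearrangement?

Let us begin with the drawings. The two reactants are `C[CH:9](C)[C:8](=O)/[C:4](N)=[CH:2]/N`, the methyl member, and `C[CH2:9][C:8](=O)/[C:4](N)=[CH:2]/N`, the hydrogen member. Both are ketones: the carbonyl carbon C8 holds C9 on one side and C4 on the other. C4 carries an amino group and is double-bonded to C2, which carries a second amino group. On C9 the hydrogen member has one methyl group and two hydrogens, and the methyl member has two methyl groups and one hydrogen. That is the only change, and it sits directly on a reacting atom. The step, drawn for the methyl member, is `C[CH:9](C)[C:8](=O)/[C:4](N)=[CH:2]/N>>C[CH:9](C)[C:4]1(N)[C:8](=O)[CH:2]1N`. C9-C8 breaks and C9-C4 forms. C8-C2 forms too and C4-C2 drops to a single bond, so a three-membered ring of C2, C4 and C8 closes, still holding the ketone.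

From these structures the forecaster reasoned that C9 would carry partial positive character while bridging C8 and C4. It expected the extra methyl group to support that character by donating into the bridging centre. The forecaster expected a penalty as well for placing a branched group on a carbon that enters a small ring. It judged the electronic advantage to outweigh that penalty. The forecaster concluded that the methyl member would have the lower barrier, and it guessed a size for the gap.

The level is ωB97M-V/def2-TZVP//B3LYP-D3(BJ)/def2-SVP in the gas phase and the energies are given in electronic energy, unless something else is named; a barrier is counted from the minimum at the reactant end of the path. On the direction of the effect, the blind forecast that the methyl member would have the lower barrier holds: the barrier in electronic energy above the minimum at the reactant end of the path at ωB97M-V/def2-TZVP//B3LYP-D3(BJ)/def2-SVP in the gas phase for the methyl member, 88.4 kcal/mol, is lower than that for the hydrogen member, 90.5 kcal/mol. The blind forecast of 1.5 kcal/mol for the gap by which the methyl member would lie below the other, both barriers taken in electronic energy above the minimum at the reactant end of the path at ωB97M-V/def2-TZVP//B3LYP-D3(BJ)/def2-SVP in the gas phase, came out 0.6 kcal/mol too small, which counts as a hit. Read from the hydrogen member to the methyl member, the barrier in electronic energy above the minimum at the reactant end of the path at ωB97M-V/def2-TZVP//B3LYP-D3(BJ)/def2-SVP in the gas phase of the methyl member lies 2.1 kcal/mol below that of the hydrogen member.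

Now to the transition states, where the reacting atoms form a ring of four atoms. Charges are IAO charges and bond orders are Wiberg bond orders in the IAO basis, at B3LYP-D3(BJ)/def2-SVP. The change was made on C9, and C9 has two bonds at stake, C9-C4 and C9-C8, with C8-C2 as the bond to hold them against. Take the methyl member. At the transition state of the methyl member, C9-C4 is less advanced than C8-C2, and at the transition state of the methyl member, C8-C2 is further along than C9-C8. Now the hydrogen member: at the transition state of the hydrogen member, C9-C4 is less advanced than C8-C2, and C8-C2 is further along than C9-C8 at the transition state of the hydrogen member.

Setting the two side by side, the two members are about the same in the share of its change in bond order that C9-C4 has made, the share of its change in bond order that C8-C2 has made, the share of its change in bond order that C9-C8 has made, the charge on C8, the charge on C2 and the charge on C4, all at the transition state. Along the path, the transition state is central in both members. The atom that carries the change deserves its own look: the charge on C9 at the transition state of the methyl member, -0.11 e, is more positive than that at the transition state of the hydrogen member, -0.26 e. Both charges are negative, so by this measure the forecaster's guess of partial positive character on C9 does not hold.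

Where the step ends is the next question, and here the reaction energy in electronic energy between the minima at the two ends of the path at ωB97M-V/def2-TZVP//B3LYP-D3(BJ)/def2-SVP in the gas phase for the hydrogen member, 42.5 kcal/mol, is higher than that for the methyl member, 38.2 kcal/mol. The pair can also be read with the geometry's own method: a barrier of 90.4 kcal/mol in electronic energy above the minimum at the reactant end of the path at B3LYP-D3(BJ)/def2-SVP in the gas phase for the methyl member stands beside a barrier of 93.3 kcal/mol in electronic energy above the minimum at the reactant end of the path at B3LYP-D3(BJ)/def2-SVP in the gas phase for the hydrogen member.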